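Start with what hangs on the reacting carbons in this drawing: `C/[CH:9]=[CH:4]/[CH:2]=[CH:5]/C#N.N#C[C:3]#[CH:8]>>C[C@H:9]1[CH:4]=[CH:2][C@@H:5](C#N)[CH:8]=[C:3]1C#N`. As drawn, from left to right, this step is a Diels-Alder reaction with an alkyne as the dienophile. The diene, `C/[CH:9]=[CH:4]/[CH:2]=[CH:5]/C#N`, is an open chain with double bonds at C9-C4 and C2-C5, linked by the single bond C4-C2. Its two ends carry different groups: C9 bears a methyl group and one hydrogen, and C5 bears a cyano group and one hydrogen. The inner carbons, C4 and C2, bear one hydrogen each. The dienophile, `[CH:8]#[C:3]C#N`, is a terminal alkyne with its triple bond at C3-C8. C3 bears a cyano group and C8 bears one hydrogen. The drawing pairs the ends in one particular way: the methyl-bearing C9 meets the cyano-bearing C3, and the cyano-bearing C5 meets the hydrogen-bearing C8. Two bonds form, C9-C3 and C5-C8, and they close a six-membered carbon ring. C4-C2 rises to a double bond. C9-C4 drops to a single bond, and so does C2-C5. C3-C8 goes from a triple bond to a double bond. The product is `C[C@H:9]1[CH:4]=[CH:2][C@@H:5](C#N)[CH:8]=[C:3]1C#N`, and its ring holds two double bonds, C4-C2 and C3-C8. C9 still carries its methyl group and one hydrogen, C5 still carries its cyano group and one hydrogen, and both are stereocentres as drawn. C3 keeps its cyano group and C8 its hydrogen, each now on a ring double bond. Gas phase, electronic energies, barriers from the separated molecules; the geometries come from B3LYP-D3(BJ)/def2-SVP. The barrier of this step: 22.8 kcal/mol at B3LYP/def2-SVP; 14.1 kcal/mol at B3LYP-D3(BJ)/def2-SVP; the move, -8.7 kcal/mol. Eight of ten of the 78 steps of its class computed alike show a move between -9.8 kcal/mol and -7.3 kcal/mol, with a median of -8.5 kcal/mol: this step lies inside that span. Add the class's median to a barrier at B3LYP/def2-SVP: in eight of ten or more of these steps the sum lay within 1.3 kcal/mol of the barrier at B3LYP-D3(BJ)/def2-SVP; on a next step of the class allow for as much. For this step too the sum came within the allowance: 14.3 kcal/mol, 0.2 kcal/mol from its barrier at B3LYP-D3(BJ)/def2-SVP; without the median added the miss is 8.7 kcal/mol; this step is one of the 78 steps counted.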